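In `C[C:9](=[O:4])/[C:2]([N+](=O)[O-])=[C:8](/C)[CH3:7]>>C/[C:9]([OH:4])=[C:2](\[N+](=O)[O-])[C:8](C)=[CH2:7]`, H7-O4 forms and H7-C7 breaks. The step drawn here, read from left to right, is a [1,5] sigmatropic shift of hydrogen from a methyl group, cis to the carbonyl group, to the oxygen of an enone or enal, giving a dienol. The reactant, `C[C:9](=[O:4])[C:2](=[C:8](C)[CH3:7])[N+](=O)[O-]`, is an enone: its carbonyl group joins C9 to O4, and its alkene joins C2 to C8. A nitro group sits on C2 and a methyl group on C9, and C8 carries two methyl groups, one of which is C7, the carbon that holds H7 on the reactant side. The product, `[CH2:7]=[C:8](C)/[C:2](=[C:9](/C)[OH:4])[N+](=O)[O-]`, is a dienol and an isomer of the reactant, with one molecule on each side. O4 belongs there to a hydroxyl group on C9, with H7 as its hydrogen, and C7 is a methylene end carrying two hydrogen atoms where the reactant has three. In the drawing, C7-C8 rises to a double bond and C2-C9 rises to a double bond, while C8-C2 drops to a single bond and C9-O4 drops to a single bond. C8 and C7 make up an isopropenyl group on C2 in the product. Both reaction energies are differences between the reactant and the product, each at its lowest located minimum, product side less reactant side; geometries, harmonic frequencies and energies are all computed at B3LYP-D3(BJ)/def2-SVP in the gas phase; the class is one in which one molecule becomes another; each species counts as an ideal gas at 1 atm, 298.15 K. This step has an electronic reaction energy of 6.8 kcal/mol; in free energy it stands at 8.2 kcal/mol: a correction of +1.4 kcal/mol. By itself the entropy term is +0.9 kcal/mol: no molecule is gained or lost, so little free motion is traded for vibration or back; the remaining +0.5 kcal/mol of the correction comes from zero-point energy and thermal enthalpy. Over all 14,077 computed steps in which one molecule becomes another, whatever their class, none larger than 26 non-hydrogen atoms, 0.0 kcal/mol is the median correction, and from -1.7 kcal/mol to +2.8 kcal/mol lie four in five; for any such step of a class not counted here the electronic reaction energy stands as the estimate; margin 2.8 kcal/mol. The 153 steps counted for this class have their median correction at +1.3 kcal/mol, and four in five of the corrections lie between +0.9 kcal/mol and +1.9 kcal/mol; this step's own correction lies inside that range. The class's rule gives a further step's reaction energy in free energy as its electronic reaction energy plus 1.3 kcal/mol, give or take 0.6 kcal/mol (how far that range reaches from its median); such a margin covers the correction alone and says nothing of how accurate either reaction energy is. Worked on this step, the rule by the count of molecules keeps 6.8 kcal/mol; computed: 8.2 kcal/mol; 1.4 kcal/mol apart, inside the count's margin of 2.8 kcal/mol. Worked with the class's median, 6.8 kcal/mol plus 1.3 kcal/mol comes to 8.1 kcal/mol, 0.1 kcal/mol from the computed 8.2 kcal/mol, inside the class's margin of 0.6 kcal/mol; of the two the class's rule lands nearer.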